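`c1c(CNC(=O)[CH2:1][c:6]2[c:9](-[c:5]3[c:7](ccc[c:8]3[Cl:3])[Cl:4])[n:2]oc2C)ccc(-n2nccc2)c1`

An isoxazole ring and a benzene ring with two chlorines are joined by one single bond, C5-C9, in this molecule: `c1c(CNC(=O)[CH2:1][c:6]2[c:9](-[c:5]3[c:7](ccc[c:8]3[Cl:3])[Cl:4])[n:2]oc2C)ccc(-n2nccc2)c1`. From C6 a methylene carbon leads through a carbonyl and an amide nitrogen to a second benzene ring, which carries a five-membered pyrazole ring. Your question was this: how much energy does it take to swing the dichlorinated benzene ring through the plane of the isoxazole? The moving part is C5-C9. The step is a biaryl-type turn through the plane. Next to the axis, C6 bears a methylene carbon, N2 is bare, C7 bears a chlorine and C8 bears a chlorine. In the flat form C7 lines up with N2, and C8 with C6. Both geometries and energies stem from OrbMol v2 (a neural network potential).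

A forecaster worked from the drawing and the motion alone. The chlorines were judged to beat any pull toward conjugation, and the rings were pictured nearly perpendicular, tilted a little off square as the side chain on C6 differed from bare N2. In the flat form, the forecaster saw Cl4 meeting N2 at little steric cost, although the nitrogen lone pair repelled the chlorine and added a further penalty. The main cost was placed at the other edge, where Cl3 was driven into the methylene on C6, including H1, with both chlorines forced into the plane at the same moment. Relief was counted too: the five-membered ring splayed its outer bonds, C5-C9 could stretch, the angles at that bond could open, and the methylene could turn its hydrogens away. Regained conjugation was judged only a small offset. The forecaster therefore settled on a substantial barrier, below that of a comparable hindered biphenyl, and a starting twist a little short of square.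

Here is the calculation, shape first. The angle between the two ring planes goes from about 70° before the turn to 6° at the transition state and to about 70° after the turn. For the twist at the start the forecast came to 80°, about 10° too wide. At the saddle point the torsion C7-C5-C9-C6 comes to -179°. Before the turn C5-C9 is 1.48 Å, at the transition state 1.51 Å, after the turn 1.48 Å. Before the turn the angle C7-C5-C9 is 121°, at the saddle point 122°, after the turn 122°.

Now watch the two edges of the ring pair as they pass. Where C7 passes N2, the nearest approach is Cl4···N2 at 2.73 Å. Where C8 passes C6, Cl3···H1 closes to 2.53 Å in the transition structure.

Now to your question. The zero is the first minimum, with gas-phase electronic energy, where nothing else is named. The turn takes a climb of 22.5 kcal/mol in electronic energy to the saddle point, and it comes to a barrier of 23.7 kcal/mol in free energy at 298 K, low modes treated after Grimme. The barrier belongs to one starting conformer. Set that beside the forecast. The guess for the barrier in electronic energy, 15.5 kcal/mol, was 7.0 kcal/mol too low. The potential was fitted to ωB97M-V with def2-TZVPD. Last, compare the two ends of the step. The end minus the start comes to 0.0 kcal/mol in electronic energy, and the two count as level, and the free energy of the step at 298 K comes to 0.0 kcal/mol. A turn in the opposite sense is equivalent in the drawing, as one ring is symmetric about the axis, and was not computed.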